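`C=[C:2]1[CH-:6][C@@H:4](N)[N@@+:5]1(C)O`

Look at the ring before anything else. Four atoms make it up: C2, C6, C4 and N5, joined in that order and closed again from N5 to C2. That same ring of four atoms is where all the bonds change. Here is the reactant with its labels: `C=[C:2]1[CH-:6][C@@H:4](N)[N@@+:5]1(C)O`. Read off what each ring atom carries. C2 holds a methylene group outside the ring. C6 is drawn with one hydrogen and a negative formal charge. C4 bears the amino group. N5 is drawn with a positive formal charge and carries a methyl group and a hydroxyl group.

Now the product: `C=[C:2](/[CH:6]=[CH:4]\N)[N:5](C)O`. What is gone? The ring. N5-C4 breaks, and the four atoms lie in an open chain. C6-C4 rises to a double bond, both formal charges have vanished from the drawing, and N5 stays attached to C2 with its methyl and hydroxyl groups. The whole step as drawn is `C=[C:2]1[CH-:6][C@@H:4](N)[N@@+:5]1(C)O>>C=[C:2](/[CH:6]=[CH:4]\N)[N:5](C)O`.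

So you have questions to carry along the path. How high is the climb? Where on the path does the transition state lie? Does the change run in one sweep or in several? And how long is the breaking bond at each place where we stop?

Two conventions, and then we walk. For the energies, barriers are counted from the minimum at the reactant end of the path; unless something else is named they are given in electronic energy, in the gas phase, at B3LYP-D3(BJ)/def2-SVP. For the bonds, bond orders are Wiberg bond orders in the IAO basis.

Start near the reactant end and keep your eye on the bond between the ring nitrogen and the carbon with the amino group. The calculation gives that at 26% of the stretch of the path in which the bonds change the electronic energy at B3LYP-D3(BJ)/def2-SVP in the gas phase is 2.4 kcal/mol above the minimum at the reactant end of the path, with N5-C4 at 1.89 Å (bond order 0.52).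

Next, ask where the top is. The calculation finds that the transition state lies at 47% of the stretch of the path in which the bonds change. How does that place rank? Judged by how far the bond changes have come, the transition state is central. And the breaking bond itself? By the calculation, N5-C4 is half changed at 51% of the stretch of the path in which the bonds change.

How high is that top? The calculation gives a barrier of 4.4 kcal/mol in electronic energy above the minimum at the reactant end of the path at B3LYP-D3(BJ)/def2-SVP in the gas phase. On the same geometries the second method gives a barrier of 7.0 kcal/mol in electronic energy above the minimum at the reactant end of the path at ωB97M-V/def2-TZVP//B3LYP-D3(BJ)/def2-SVP in the gas phase.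

What about the manner of the change? According to the calculation, along the path the bonds change in one stage.

Now go on past the top, toward the open chain. Look once again at the same pair of atoms, nitrogen and carbon, and at the energy beside them. Close to the product end the calculation gives that at 96% of the stretch of the path in which the bonds change the electronic energy at B3LYP-D3(BJ)/def2-SVP in the gas phase is -12.2 kcal/mol above the minimum at the reactant end of the path, with N5-C4 at 2.39 Å (bond order 0.05).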